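`C[Se@@:7](=[O:9])[CH2:3][CH2:4]c1ccoc1`

The bonds we have to make and break are these: H4-O9 forms, H4-C4 breaks and C3-Se7 breaks, all in the reaction `C[Se@@:7](=[O:9])[CH2:3][CH2:4]c1ccoc1>>C[Se:7][OH:9].c1cc([CH:4]=[CH2:3])co1`. As drawn, from left to right, this step is a selenoxide syn elimination.

Let us read the left side slowly, at the board. The reactant is `C[Se@@:7](=[O:9])[CH2:3][CH2:4]c1ccoc1`. Se7 carries a methyl group, O9 and C3, and O9 is drawn doubly bonded to Se7. C3 is a methylene carbon joined to Se7 and to C4. C4 carries H4, one more hydrogen, and the ring. That ring has five atoms, and one of them is an oxygen. If we walk along the chain from H4, we pass C4, C3 and Se7 and arrive at O9, and the new bond H4-O9 joins the two ends of that walk. So H4 has to travel from C4 to O9, while Se7 parts from C3. C4 loses H4 and C3 loses Se7, and these two carbons stay bonded to each other.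

On the right stand two molecules. One is `C[Se:7][OH:9]`, in which Se7-O9 drops to a single bond, with the former H4 on O9 and the methyl group still on Se7. The other is `[CH2:3]=[CH:4]c1ccoc1`, in which C4-C3 rises to a double bond and the ring stays as drawn.

Now we want numbers for this motion, and the board needs its conventions. Barriers are counted from the minimum at the reactant end of the path; unless something else is named they are given in electronic energy, in the gas phase, at B3LYP-D3(BJ)/def2-SVP. By bond order is meant the Wiberg bond order in the IAO basis. We begin with the shape of the whole journey. The path runs in one stage.

Where on the stretch of changing bonds does the transition state lie? The transition state comes at 38% of the stretch of the path in which the bonds change. How high is the barrier? In the calculation the step has a barrier of 19.3 kcal/mol in electronic energy above the minimum at the reactant end of the path at B3LYP-D3(BJ)/def2-SVP in the gas phase. Beside it stands a barrier of 25.9 kcal/mol in electronic energy above the minimum at the reactant end of the path at ωB97M-V/def2-TZVP//B3LYP-D3(BJ)/def2-SVP in the gas phase. How far have the bond changes come there? Judged by how far the bond changes have come at the transition state, 44% on average (under 40% early, over 60% late), the transition state is central; the per cent of the stretch says where it lies on the way, which is another measure. What do H4-O9, H4-C4 and C3-Se7 look like at that point? 38% into the stretch of the path in which the bonds change, the electronic energy at B3LYP-D3(BJ)/def2-SVP in the gas phase stands at 19.3 kcal/mol above the minimum at the reactant end of the path; H4-O9 is 1.30 Å long (bond order 0.40), H4-C4 is 1.32 Å long (0.48), C3-Se7 is 2.40 Å long (0.51). Of H4-C4 and H4-O9, which has come further there? H4-C4 and H4-O9 are about equally far along at the transition state.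

Do the three drawn bonds change one after the other, or together? Along the path H4-C4 and H4-O9 change together. Along the path H4-C4 and C3-Se7 change together. And where does each of them reach the midpoint of its change? H4-O9 reaches half of its change at 39% of the stretch of the path in which the bonds change, H4-C4 reaches half of its change at 39% of that stretch, and C3-Se7 reaches half of its change at 42% of that stretch.

Beyond the transition state we keep our eyes on H4 and on Se7. 50% into the stretch of the path in which the bonds change, the electronic energy at B3LYP-D3(BJ)/def2-SVP in the gas phase stands at 11.5 kcal/mol above the minimum at the reactant end of the path; H4-O9 is 1.01 Å long (bond order 0.72), H4-C4 is 1.69 Å long (0.14), C3-Se7 is 2.46 Å long (0.29). Let us look at C3 and Se7 once more. 97% into that stretch the energy stands at -2.0 kcal/mol; H4-O9 is 0.98 Å long (bond order 0.82), H4-C4 is 2.05 Å long (0.04), C3-Se7 is 2.94 Å long (0.08). At 97% of that stretch the path is not yet at its end: the energy there lies 5.8 kcal/mol above the minimum at the product end of the path. The calculation gives a reaction energy of -7.8 kcal/mol in electronic energy between the minima at the two ends of the path at B3LYP-D3(BJ)/def2-SVP in the gas phase.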